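In `C/N=[C:9](\N)[C:4](C)(C)[C-:6]=[NH2+:5]>>C/N=[C:9](\N)[C:6]([NH2:5])=[C:4](C)C`, C9-C6 forms. In the same step, C9-C4 breaks. Sorted by what happens to the bonds, this step stands with steps that start from one molecule, from a public data set, recomputed alike, in which likewise a carbon-carbon bond forms, a carbon-carbon bond breaks, a carbon-carbon single bond becomes a double bond and a carbon-nitrogen double bond becomes a single bond. In the steps of one class the same bonds change and the same ones share an atom; the members have at most 10 non-hydrogen atoms. The reactant is a single neutral molecule carrying two formal charges. C9 is the carbon of an amidine unit: it has a double bond to a nitrogen that bears a methyl group, a single bond to an amino nitrogen, and a single bond to C4. C4 is a quaternary carbon with four carbon neighbours: C9, C6 and two methyl groups. C6 has two neighbours, C4 and N5; it carries the formal negative charge and is joined by a double bond to N5, which bears two hydrogens and the formal positive charge. C6-N5 drops to a single bond, and C6-C4 rises to a double bond. In the product, the formal charges are gone: C6 now bears the amidine carbon C9 and an amino group built on N5, and C4, with its two methyl groups, is the other end of the new carbon-carbon double bond. Electronic energies in the gas phase, barriers from the minimum at the reactant end of the path; both levels on geometries from B3LYP-D3(BJ)/def2-SVP. +3.3 kcal/mol: by so much this step's barrier moves from B3LYP-D3(BJ)/def2-SVP, 30.2 kcal/mol, to ωB97M-V/def2-TZVP, 33.5 kcal/mol. Among the 137 steps of its class computed alike the median move is +3.5 kcal/mol; between +1.8 kcal/mol and +5.4 kcal/mol lie eight of ten: this step lies inside that span. For a next step of this class computed alike, add the class's median to its barrier at B3LYP-D3(BJ)/def2-SVP and allow 1.9 kcal/mol either way for the barrier at ωB97M-V/def2-TZVP: of the steps counted, eight of ten or more bear that out. Left as it stands, this step's 30.2 kcal/mol at B3LYP-D3(BJ)/def2-SVP lies 3.3 kcal/mol from its barrier at ωB97M-V/def2-TZVP; the class's median added gives a sum of 33.7 kcal/mol, 0.2 kcal/mol away: within the allowance. This step is one of the 137 steps counted.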